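`C/[N+:3]([CH2-:9])=[CH:2]/C#N.C/[CH:6]=[CH:1]/[N+](=O)[O-]`

What can be read off the drawings before any number is asked for? The ylide `[CH2-:9]/[N+:3](C)=[CH:2]\C#N` is the same in both reactions: a methyl group on N3, a cyano group on C2, and an unsubstituted methylene end at C9. The alkene carries a methyl group on C6 in both. The one change sits on C1, an atom that gains a bond: a nitro group in `C/[CH:6]=[CH:1]/[N+](=O)[O-]`, a cyano group in `C/[CH:6]=[CH:1]/C#N`. In each case C2-C6 forms and C9-C1 forms in the same step, and a five-membered ring results.

The forecaster reasoned that the ylide would act as the donor toward the empty orbital of the alkene. It reasoned that the barrier should sink as the alkene becomes the stronger acceptor. The forecaster judged the nitro group to be the stronger acceptor of the two, and it thought the nitro group would also take up negative charge at C1 more effectively. The nitro member was therefore expected to have the lower barrier, by a clear gap.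

An energy needs its convention: the level is ωB97M-V/def2-TZVP//B3LYP-D3(BJ)/def2-SVP in the gas phase and the energies are given in electronic energy, unless something else is named; a barrier is counted from the separated molecules. Each member's transition state is the exo one; the endo paths are not compared here. On the ranking, the blind forecast that the nitro member would have the lower barrier holds: the barrier in electronic energy above the separated molecules at ωB97M-V/def2-TZVP//B3LYP-D3(BJ)/def2-SVP in the gas phase for the cyano member, 2.3 kcal/mol, is higher than that for the nitro member, 0.8 kcal/mol. The blind forecast of 4.0 kcal/mol for the gap by which the nitro member would lie below the other, both barriers taken in electronic energy above the separated molecules at ωB97M-V/def2-TZVP//B3LYP-D3(BJ)/def2-SVP in the gas phase, came out 2.5 kcal/mol too large. Stated directly, the barrier in electronic energy above the separated molecules at ωB97M-V/def2-TZVP//B3LYP-D3(BJ)/def2-SVP in the gas phase of the nitro member lies 1.5 kcal/mol below that of the cyano member.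

What do the saddle points look like? The changed group stands on C1. The bond to ask about next is C9-C1, and the optimised structures say that C9-C1 at the transition state of the nitro member, 2.49 Å, is longer than that bond at the transition state of the cyano member, 2.45 Å. Within the nitro member, C9-C1 at the transition state of the nitro member, 2.49 Å, is longer than C2-C6, 2.35 Å. Within the cyano member, C2-C6 at the transition state of the cyano member, 2.32 Å, is shorter than C9-C1, 2.45 Å.

How far have the bonds come? A definition is needed here: by bond order is meant the Wiberg bond order in the IAO basis, at B3LYP-D3(BJ)/def2-SVP. By that count, the mean share of their change in bond order that the two forming bonds have made at the transition state of the cyano member, 29%, and that at the transition state of the nitro member, 26%, are about the same, and the transition state is early in both members. How evenly do the bonds change? In the calculation, the synchronicity at the transition state of the cyano member, 0.89, is larger than that at the transition state of the nitro member, 0.83.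

Where does the step end? For the two products, the reaction energy in electronic energy between the separate, relaxed molecules of the two sides at ωB97M-V/def2-TZVP//B3LYP-D3(BJ)/def2-SVP in the gas phase for the cyano member, -60.8 kcal/mol, is higher than that for the nitro member, -63.0 kcal/mol.

What remains of the difference at the level of the geometries themselves? There, the barrier in electronic energy above the separated molecules at B3LYP-D3(BJ)/def2-SVP in the gas phase for the nitro member, -2.6 kcal/mol, is lower than that for the cyano member, -0.5 kcal/mol.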